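`CC[B:1](CC)[CH2:3]/[CH:4]=[CH:2]/Cl>>CC[B:1](CC)[C@H:2](Cl)[CH:4]=[CH2:3]`

`CC[B:1](CC)[CH2:3]/[CH:4]=[CH:2]/Br>>CC[B:1](CC)[C@@H:2](Br)[CH:4]=[CH2:3]`

One class holds both reactions shown: taken from left to right as drawn, either one is a 1,3-borotropic shift of an allylboron compound.

Same in both members: B1 with its two ethyl groups, and the three-carbon chain C3, C4, C2. On the left-hand side of each reaction, B1 is bonded to the methylene carbon C3, C3 to C4, and C4 is double-bonded to C2, the chain end bearing the halogen. On the right-hand side, B1 is bonded to C2, which also bears the halogen and C4, and C4 is double-bonded to C3, now a terminal methylene. New on the right: B1-C2, which forms. Gone from the left: B1-C3, which breaks. C3-C4 rises to a double bond and C4-C2 drops to a single bond. The one change between the members is the halogen: chlorine in the chloro member, bromine in the bromo member. On both sides of each reaction it sits on C2, directly on an atom whose bonds change.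

Neither kind of energy has structures of its own: structures and harmonic frequencies are those of B3LYP-D3(BJ)/def2-SVP; the four reaction energies are computed at B3LYP-D3(BJ)/def2-SVP for the gas phase; two reaction energies within 1.0 kcal/mol of each other are too close to call; otherwise the more negative one is named as the lower; a reaction energy is, for both members, the difference between the reactant and the product, each at its lowest located minimum, left-hand side subtracted from right-hand side; in the free energies the temperature is 298.15 K and each molecule is an ideal gas at 1 atm.

In electronic energy the reaction energy of the chloro member is -1.8 kcal/mol and that of the bromo member -4.1 kcal/mol; the difference comes to 2.3 kcal/mol, and the lower value belongs to the bromo member.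

The chloro member's reaction energy in free energy amounts to -0.1 kcal/mol, the bromo member's to -1.9 kcal/mol; the bromo member's reaction energy is the lower of the two, by 1.8 kcal/mol.

The bromo member's reaction energy less the chloro member's equals the energy of an exchange on paper, in which the bromo member's reaction runs forwards and the chloro member's backwards.

On going from electronic energy to free energy the reaction energy of the chloro member shifts by +1.7 kcal/mol, the one of the bromo member by +2.2 kcal/mol: the difference goes from -2.3 kcal/mol to -1.8 kcal/mol, a change of 0.5 kcal/mol.

From 89 reactions of this class 88 pairs were formed and counted: signs aside, the median is 0.7 kcal/mol for a reaction energy's shift and 1.5 kcal/mol for a difference's change, and 2.0 kcal/mol bounds the change in eight pairs out of ten; a lower member can be named in electronic energy in 69 pairs: in free energy the same member is lower in 63, the other in none, and the call is too close in 6; that count includes this pair.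

For a pair of the class that was not counted, the difference in electronic energy serves as the estimate in free energy, to within 2.0 kcal/mol eight times out of ten; in 63 of the 69 ranked pairs the lower member stays the same; for a single reaction energy the median shift, 0.7 kcal/mol, is not above the 1.5 kcal/mol by which a difference changes; the accuracy of the harmonic treatment is not what these counts test.

Carried over unchanged, this pair's difference would be off by 0.5 kcal/mol, within the 2.0 kcal/mol allowed; and the bromo member keeps the lower reaction energy from electronic energy to free energy.

How often such an estimate holds was counted on some computed cases of the class; for further cases it may hold less often.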